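`C[C:4]1=[CH:6][S:8][C@H:2]1C(=O)C(F)(F)F>>C/[C:4]([CH:6]=[S:8])=[CH:2]\C(=O)C(F)(F)F`

`CC(C)O[C@@H:2]1[C:4](C)=[CH:6][S:8]1>>CC(C)O/[CH:2]=[C:4](\C)[CH:6]=[S:8]`

Taken from left to right as drawn, each of the two reactions is a four-electron ring opening of a 2H-thiete.

The single change between the two structures is the group on C2: the trifluoroacetyl member has a trifluoroacetyl group there, and the isopropoxy member has an isopropoxy group. On the left-hand side of each reaction stands a four-membered ring with one sulfur atom in it. Its ring atoms are C2, C4, C6 and S8, and C2 is bonded to both S8 and C4. On the right-hand side the ring is gone, and an open chain stands in its place, with sulfur at one end. The two reactions change the same bonds. S8-C2 breaks. C6-C4 drops to a single bond. S8-C6 rises to a double bond, and C4-C2 rises to a double bond. The changed group sits directly on C2, an atom whose bonds change, on both sides of each reaction. On the left, C2 is the ring carbon bonded to S8; on the right, C2 is one end of the C4-C2 double bond. In the trifluoroacetyl member the carbonyl carbon is bonded to C2, with the carbonyl oxygen and the three fluorine atoms beyond it. In the isopropoxy member an oxygen atom is bonded to C2, with the isopropyl carbons beyond it.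

For both members the reaction energy is taken between the reactant and the product, each at its lowest located minimum, right-hand side less left-hand side; the four reaction energies are electronic energies, computed for the gas phase; the structures of reactants and products were optimised once, at B3LYP-D3(BJ)/def2-SVP, and both levels use them; lower means more negative or less positive, and a lower member is named only where the two differ by more than 1.0 kcal/mol.

At B3LYP-D3(BJ)/def2-SVP the trifluoroacetyl member shows a reaction energy of -10.0 kcal/mol, the isopropoxy member one of -15.8 kcal/mol, so that the isopropoxy member lies 5.8 kcal/mol lower.

The trifluoroacetyl member's reaction energy at B3LYP-D3(BJ)/def2-TZVP amounts to -9.2 kcal/mol, the isopropoxy member's to -15.2 kcal/mol; the isopropoxy member's reaction energy is the lower of the two, by 6.0 kcal/mol.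

The difference, the isopropoxy member's reaction energy less the trifluoroacetyl member's, is what a formal exchange would cost or give: the isopropoxy member's reaction forwards together with the trifluoroacetyl member's backwards.

On going from B3LYP-D3(BJ)/def2-SVP to B3LYP-D3(BJ)/def2-TZVP the reaction energy of the trifluoroacetyl member shifts by +0.8 kcal/mol, the one of the isopropoxy member by +0.6 kcal/mol; the difference reads -5.8 kcal/mol at B3LYP-D3(BJ)/def2-SVP and -6.0 kcal/mol at B3LYP-D3(BJ)/def2-TZVP and so changes by 0.2 kcal/mol.

For 120 counted pairs from 97 reactions of the class, signs aside, the median is 0.3 kcal/mol for a reaction energy's shift and 0.5 kcal/mol for a difference's change, and 1.0 kcal/mol bounds the change in eight pairs out of ten; for the 87 pairs that can be ranked at B3LYP-D3(BJ)/def2-SVP, the ranking at B3LYP-D3(BJ)/def2-TZVP is the same in 84, reversed in none and too close to call in 3; this pair is one of the pairs counted for the class.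

For a pair of the class that was not counted, no correction is applied: the difference at B3LYP-D3(BJ)/def2-SVP is taken over at B3LYP-D3(BJ)/def2-TZVP, and eight times out of ten that misses by 1.0 kcal/mol or less; the ranking is kept in 84 of 87 ranked pairs; in this class one reaction energy alone shifts no more than a difference changes: 0.3 kcal/mol against 0.5 kcal/mol in the median; the counts compare one setting with the other and give no verdict on either level.

Carried over unchanged, this pair's difference would be off by 0.2 kcal/mol, within the 1.0 kcal/mol allowed; at B3LYP-D3(BJ)/def2-SVP as at B3LYP-D3(BJ)/def2-TZVP, the lower reaction energy belongs to the isopropoxy member.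

How often such an estimate holds was counted on some computed cases of the class; for further cases it may hold less often.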